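The bonds to be made in `Fc1c(F)c(F)c([N:5]=[N+:4]=[N-:7])c(F)c1F.NC(=O)[CH:2]=[CH2:9]>>NC(=O)[C@@H:2]1[N:7]=[N:4][N:5](c2c(F)c(F)c(F)c(F)c2F)[CH2:9]1` are N5-C9 and N7-C2. As drawn, from left to right, this step is a 1,3-dipolar cycloaddition of an azide to an alkene.

The azide is pentafluorophenyl azide, a chain of three nitrogens on a benzene ring whose other five positions all carry fluorine. N5 is the nitrogen bonded to that ring, N4 is the middle one with the formal positive charge, and N7 is the outer one with the formal negative charge. The alkene is acrylamide, with its double bond between C2 and C9. C2 carries one hydrogen and the amide group, attached through the carbonyl carbon, while C9 is the methylene end. The drawing pairs the ends in one way: N5, with its aryl group, bonds to the methylene carbon C9, and the outer nitrogen N7 bonds to C2, the carbon with the amide. N5-N4 drops to a single bond. C9-C2 drops to a single bond as well. The formal charges on N4 and N7 are gone in the product, a triazoline whose five-membered ring runs C2, N7, N4, N5, C9. N5 ends up with three single bonds, to the aryl carbon, to N4 and to C9. C2 is now a stereocentre, drawn with one configuration.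

A solvent model enters by single points alone, on the geometries optimised in the gas phase; barriers are told in electronic energy, at B3LYP-D3(BJ)/def2-SVP; each barrier stands above the separated molecules. The barrier of this step is 10.6 kcal/mol in a conductor-like polarizable continuum model of acetonitrile, 9.0 kcal/mol in the SMD (solvation model based on density) continuum model of acetonitrile, and the shift is -1.6 kcal/mol. Taking the 647 counted steps of the class together, the barrier shifts by a median of -1.4 kcal/mol, in eight of ten steps by -1.7 kcal/mol to -1.0 kcal/mol; this step is one of the counted; it lies within that span. Turning to a further step of this class, the barrier in the SMD model of acetonitrile is estimated as the one in the conductor-like model of acetonitrile less 1.4 kcal/mol; the margin on that is 0.4 kcal/mol, the farthest that the span runs from its median; such a margin leaves each model's own error aside. With this step's own numbers the rule reads 10.6 kcal/mol less 1.4 kcal/mol, or 9.2 kcal/mol; the barrier computed in the SMD model of acetonitrile is 9.0 kcal/mol; the two lie 0.2 kcal/mol apart, inside the margin; with nothing taken off the gap would be 1.6 kcal/mol.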